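Notes on one ring-forming step, drawn as `[CH:6]#[N+:1][CH2-:8].c1cncc(C[C:9]#[CH:3])c1>>c1cncc(C[C:9]2=[CH:3][CH:6]=[N:1][CH2:8]2)c1`. Look at the reacting atoms before anything else. Partner A is `[CH:6]#[N+:1][CH2-:8]`, which bears N1, C6 and C8, and partner B is `[CH:3]#[C:9]Cc1cccnc1`, which bears C3 and C9. On partner A, C6 carries one hydrogen and C8 carries two, with the formal positive charge on N1 and the formal negative charge on C8. On partner B, C3 is the terminal alkyne carbon with one hydrogen, and C9 carries a methylene link to a pyridine ring. The bonds to make are C6-C3 and C8-C9. C3-C9 and N1-C6 are each drawn triple on the left and double on the right. The product holds a five-membered ring.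

The step drawn here, read from left to right, is a 1,3-dipolar cycloaddition of a nitrile ylide to an alkyne.

The forecaster reasoned that a nitrile ylide is among the most reactive dipoles. Its bent shape should already be close to what the ring needs, so the barrier should be low. The forecaster reasoned that an unactivated terminal alkyne would normally take the carbanion-like C8 at its terminal carbon. It reasoned that C8 has to reach the substituted carbon C9 here while C6 approaches the open terminal carbon C3. It also judged the electronic push for the C8-C9 pairing to be the weaker one. C6-C3 was expected to be the further developed bond at the saddle point, with C8-C9 lagging. The forecaster pictured C6-C3 as a fairly advanced partial bond and C8-C9 as still early.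

Now the saddle point. The calculation locates it with a single imaginary frequency of 425i cm-1, and the path has a single stage. Its forming bonds stand at 2.42 Å for C6-C3 and 2.47 Å for C8-C9 at the transition state. The forecast of 2.20 Å for C6-C3 came out 0.22 Å too short. The forecast of 2.45 Å for C8-C9 came out 0.02 Å too short, which counts as a hit.

Bond orders are Wiberg bond orders in the IAO basis, at B3LYP-D3(BJ)/def2-SVP. How far has each forming bond come? The optimised structure has C6-C3 with a bond order of 0.23 at the transition state and C8-C9 with a bond order of 0.21. The two forming bonds have made 21% of their change in bond order on average, and the saddle point is early. Which forming bond runs in front? The blind forecast that C6-C3 would be further along than C8-C9 at the transition state does not hold: at the transition state, C6-C3 and C8-C9 are about equally far along. Along the path C8-C9 and C6-C3 change together. The structure also has a synchronicity of 0.99 at the transition state.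

Now the energies. The setting, unless another is named: electronic energy, ωB97M-V/def2-TZVP//B3LYP-D3(BJ)/def2-SVP, the gas phase, with a barrier measured from the complex of the two partners. The calculation arrives at a 14.6 kcal/mol barrier at ωB97M-V/def2-TZVP//B3LYP-D3(BJ)/def2-SVP in the gas phase, in electronic energy, above the complex of the two partners. The blind forecast of 9.0 kcal/mol for the barrier in electronic energy above the complex of the two partners at ωB97M-V/def2-TZVP//B3LYP-D3(BJ)/def2-SVP in the gas phase came out 5.6 kcal/mol too low.

What does it cost to bend each partner into shape? The electronic distortion energy of partner B at B3LYP-D3(BJ)/def2-SVP in the gas phase, 6.9 kcal/mol, is smaller than that of partner A, 10.5 kcal/mol. The 10.5 kcal/mol of electronic energy to distort partner A, the 6.9 kcal/mol of electronic energy to distort partner B and the electronic interaction energy of -11.8 kcal/mol between them add up to the barrier of 5.6 kcal/mol in electronic energy above the separated molecules at B3LYP-D3(BJ)/def2-SVP in the gas phase.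

Which frontier pairing is the closer one? The gap from the HOMO of partner B to the LUMO of partner A at B3LYP-D3(BJ)/def2-SVP, 6.4 eV, is larger than the gap from the HOMO of partner A to the LUMO of partner B at B3LYP-D3(BJ)/def2-SVP, 4.8 eV.

Where does the step end? The new ring carries C6-C3 at 1.47 Å at the product end of the path and C8-C9 at 1.51 Å. The whole step comes to a -90.1 kcal/mol reaction energy at ωB97M-V/def2-TZVP//B3LYP-D3(BJ)/def2-SVP in the gas phase, in electronic energy, between the minima at the two ends of the path.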